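`C[C:8](=[C:3](N)N)/[CH:9]=[CH:6]\O`

Two amino groups sit on C3 and a hydroxyl group on C6, the two ends of the chain in `C[C:8](=[C:3](N)N)/[CH:9]=[CH:6]\O>>C[C:8]1=[CH:9][CH:6](O)[C:3]1(N)N`, with a methyl group on C8, next to C3, and one hydrogen on C9, next to C6. In this step, as in every member of its class, a carbon-carbon bond forms, a carbon-carbon single bond becomes a double bond and two carbon-carbon double bonds become single bonds; the members are steps that start from one molecule, all from a public data set and recomputed here. In the steps of one class the same bonds change and the same ones share an atom; the members have at most 10 non-hydrogen atoms.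

What is the starting molecule? It is an open-chain diene, `C[C:8](/[CH:9]=[CH:6]\O)=[C:3](N)N`, with no ring anywhere. Its four chain carbons run C3, C8, C9, C6. Double bonds lie at C3-C8 and C6-C9, and the single bond C8-C9 joins them. C3 bears no hydrogen, while C6 bears one beside its hydroxyl group. Across the C6-C9 double bond, the hydroxyl group and C8 are drawn cis.

Which bonds change? C3-C6 forms and joins the two ends of the chain. C3-C8 drops to a single bond, and so does C6-C9. C8-C9 rises to a double bond.

What shape do the changing atoms take on the way? At the transition state, C3, C8, C9 and C6 form a ring of four atoms.

What is new in the product? `C[C:8]1=[CH:9][CH:6](O)[C:3]1(N)N` is a cyclobutene: a four-membered carbon ring with its double bond between C8 and C9. C3 is now a saturated ring carbon bearing the two amino groups, and C6 a saturated ring carbon bearing the hydroxyl group and one hydrogen.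

Barriers from the minimum at the reactant end of the path, in electronic energy, in the gas phase, on geometries optimised at B3LYP-D3(BJ)/def2-SVP.

At M06-2X/def2-TZVP this step's barrier is 56.9 kcal/mol, at ωB97M-V/def2-TZVP 54.9 kcal/mol: a move by -2.0 kcal/mol. The 388 steps of its class computed alike show -1.5 kcal/mol in the median for that change, eight of ten between -1.9 kcal/mol and -1.1 kcal/mol: this step lies under the lower end of that span. The barrier at ωB97M-V/def2-TZVP of a next step computed alike is estimated by its barrier at M06-2X/def2-TZVP with the class's median added, give or take 0.4 kcal/mol: eight of ten or more of the counted steps lay inside. Left as it stands, this step's 56.9 kcal/mol at M06-2X/def2-TZVP lies 2.0 kcal/mol from its barrier at ωB97M-V/def2-TZVP; the class's median added gives a sum of 55.4 kcal/mol, 0.5 kcal/mol away: outside the allowance. The 388 steps counted include this step.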